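What happens at the reacting atoms of this amine oxide, and which bonds change?

Take the drawing first, and read off the groups on and next to the reacting atoms: `COC(=O)CC[C@H:2]([CH3:4])[N+:6](C)(C)[O-:5]>>COC(=O)CC[CH:2]=[CH2:4].C[N:6](C)[OH:5]`. The step drawn here, read from left to right, is a Cope elimination. On the left stands the amine oxide. C2 carries one hydrogen, the methyl carbon C4, and a chain of two methylene groups that ends at a methyl ester. As drawn, C2 is a stereocentre. N6 is bonded to C2, to O5 and to two methyl groups, and it bears a formal positive charge, while O5 bears a formal negative charge. H4 is one of the three hydrogens on C4. Now follow the atoms. H4 passes from C4 to O5: H4-C4 breaks and H4-O5 forms. C2-N6 breaks as well, and C4-C2 rises to a double bond. The two products are neutral: `[CH2:4]=[CH:2]CCC(=O)OC`, a methyl ester that ends in the alkene of C2 and C4, and `C[N:6](C)[OH:5]`, dimethylhydroxylamine, with its hydroxyl group at O5.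

Barriers are told in electronic energy, at B3LYP-D3(BJ)/def2-SVP; each barrier stands above the reactant at its lowest located minimum; the geometries are those optimised in the gas phase, and a solvent model enters by single-point energies on them. This step's barrier stands at 23.0 kcal/mol in a conductor-like polarizable continuum model of acetonitrile and at 21.8 kcal/mol in the SMD (solvation model based on density) continuum model of acetonitrile; the shift with the change of model is -1.2 kcal/mol. In the class as counted, 77 steps, the median of the shifts is -1.2 kcal/mol, and -1.6 kcal/mol to -0.8 kcal/mol is the span of eight in ten; this step, itself not counted, lies within that span. If a further step of this class is in question, the estimate of the barrier in the SMD model of acetonitrile is the value in the conductor-like model of acetonitrile less 1.2 kcal/mol; that estimate has a margin of 0.4 kcal/mol (so far does the span reach from its median); the margin is as wide as the shift scatters in the class and says nothing of a model's accuracy. For the step at hand, 23.0 kcal/mol less 1.2 kcal/mol gives 21.8 kcal/mol, the very value computed in the SMD model of acetonitrile, to the tenth; the barrier in the conductor-like model of acetonitrile, left as it is, lies 1.2 kcal/mol from the value computed in the SMD model of acetonitrile.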